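`CC(=O)[C@@]1(C)C[C@H:7]2[CH:9]=[N:3][C@@H:5]1[N:4]=[N:2]2>>CC(=O)[C@@]1(C)C[CH:7]=[CH:9][N:3]=[CH:5]1.[N:2]#[N:4]`

`CS[C@]1(C)C[C@@H:7]2[CH:9]=[N:3][C@H:5]1[N:4]=[N:2]2>>CS[C@]1(C)C[CH:7]=[CH:9][N:3]=[CH:5]1.[N:2]#[N:4]`

The pair shown is made of two reactions of a single class: each time, from left to right as drawn, a retro-Diels-Alder loss of dinitrogen from the bridged adduct of an azine and an alkene or allene.

The acetyl member and the methylthio member have one bicyclic frame on the left-hand side: the bridgeheads C7 and C5 are joined by three bridges of two atoms each, namely the double bond C9-N3, the double bond N2-N4, and a methylene group on C7 bonded to a quaternary ring carbon on C5. The right-hand side of each reaction holds two molecules, a six-membered ring and dinitrogen. The bonds C7-N2 and N4-C5 are gone there. N2-N4 becomes the triple bond of dinitrogen, C7-C9 rises to a double bond, C5-N3 rises to a double bond, and N3-C9 drops to a single bond. One group is changed: the quaternary ring carbon carries an acetyl group, bound through its carbonyl carbon, in the acetyl member, and a methylthio group, bound through its sulfur atom, in the methylthio member. This carbon itself has no bond that breaks. On the left-hand side the group stands on the carbon next to the bridgehead C5, and on the right-hand side it stands on the carbon next to C5 of the ring.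

What is compared throughout is the reaction energy at B3LYP-D3(BJ)/def2-SVP in the gas phase; neither kind of energy has structures of its own: structures and harmonic frequencies are those of B3LYP-D3(BJ)/def2-SVP; for both members the reaction energy is taken between the separate, relaxed molecules of the two sides, right-hand side less left-hand side; two reaction energies within 1.0 kcal/mol of each other are too close to call; otherwise the more negative one is named as the lower; the zero-point-corrected energy of a molecule is its electronic energy together with what its harmonic vibrations hold at absolute zero.

In electronic energy, -29.5 kcal/mol is computed as the reaction energy of the acetyl member, -33.6 kcal/mol as that of the methylthio member: a difference of 4.1 kcal/mol, and the methylthio member lies lower.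

Taken in the zero-point-corrected energy, the reaction energy is -34.0 kcal/mol in the acetyl member's case and -37.8 kcal/mol in the methylthio member's: the methylthio member is lower in reaction energy by 3.8 kcal/mol.

The methylthio member's reaction energy less the acetyl member's equals the energy of an exchange on paper, in which the methylthio member's reaction runs forwards and the acetyl member's backwards.

Between electronic energy and the zero-point-corrected energy the shifts in reaction energy are -4.5 kcal/mol for the acetyl member, -4.2 kcal/mol for the methylthio member; the difference between the two changes by 0.3 kcal/mol, from -4.1 kcal/mol to -3.8 kcal/mol.

The count for this class covers 416 pairs built from 385 reactions: the median shift of a reaction energy is 4.1 kcal/mol in size, the median change of a difference 0.1 kcal/mol; eight in ten differences change by 0.2 kcal/mol or less; ranking is possible in electronic energy for 191 pairs: in the zero-point-corrected energy the ranking comes out the same in 183, opposite in none, too close to call in 8; the pairs counted for the class include this pair.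

For one more pair from the class, the difference in the zero-point-corrected energy can be put equal to the one in electronic energy, a rule that is off by 0.2 kcal/mol or less eight times out of ten; in 183 of the 191 ranked pairs the lower member stays the same; a difference changes by 0.1 kcal/mol in the median, a reaction energy on its own shifts by 4.1 kcal/mol: at least twice as much; what is measured is the change of the kind of energy, not the error of the harmonic treatment.

Carried over unchanged, this pair's difference would be off by 0.3 kcal/mol, outside the 0.2 kcal/mol allowed; the methylthio member stays the lower member, in electronic energy and in the zero-point-corrected energy.

How often such an estimate holds was counted on some computed cases of the class; for further cases it may hold less often.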